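`CC(C)(C)O[C:7]1=[CH:6][S:9][C@H:3]1C>>CC(C)(C)O/[C:7](=[CH:3]\C)[CH:6]=[S:9]`

`COc1ccc([C:7]2=[CH:6][S:9][C@@H:3]2C)cc1>>COc1ccc(/[C:7]([CH:6]=[S:9])=[CH:3]\C)cc1`

The pair shown is made of two reactions of a single class: each time, from left to right as drawn, a four-electron ring opening of a 2H-thiete.

Same in both reactions: the left-hand side is a four-membered ring of one sulfur and three carbons, with a methyl group on the ring's one saturated carbon. By label the ring runs S9, C3, C7, C6 and back to S9, with the methyl group on C3 and a double bond between C6 and C7. The right-hand side is an open chain with sulfur at one end: S9, C6, C7, C3, then the methyl group. S9-C3 breaks, so the ring is gone. C7-C3 rises to a double bond, S9-C6 rises to a double bond, and C6-C7 drops to a single bond. The one group that changes is the substituent on C7, and it sits there on both sides of each reaction, on an atom whose bonds change. In the tert-butoxy member, the group's oxygen is bonded directly to C7. In the 4-methoxyphenyl member, a benzene ring carbon is bonded directly to C7, and the methoxy group stands para to that bond.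

Neither the kind of energy nor the medium changes: each number is an electronic reaction energy in the gas phase; which member has the lower, that is the more negative, reaction energy is said only for differences above 1.0 kcal/mol; reactants and products keep the structures optimised at B3LYP-D3(BJ)/def2-SVP, at whichever level their energy is computed; right-hand side less left-hand side, taken between the reactant and the product, each at its lowest located minimum: that is either member's reaction energy. At B3LYP/def2-SVP the reaction energy of the tert-butoxy member is -5.1 kcal/mol and that of the 4-methoxyphenyl member -3.6 kcal/mol: a difference of 1.5 kcal/mol, and the tert-butoxy member lies lower. At B3LYP-D3(BJ)/def2-SVP, -6.1 kcal/mol is computed as the reaction energy of the tert-butoxy member, -4.3 kcal/mol as that of the 4-methoxyphenyl member; the difference comes to 1.8 kcal/mol, and the lower value belongs to the tert-butoxy member. Subtracting the tert-butoxy member's reaction energy from the 4-methoxyphenyl member's gives the energy of a formal exchange: the 4-methoxyphenyl member's reaction forwards, the tert-butoxy member's backwards. Between B3LYP/def2-SVP and B3LYP-D3(BJ)/def2-SVP the shifts in reaction energy are -1.0 kcal/mol for the tert-butoxy member, -0.7 kcal/mol for the 4-methoxyphenyl member; with its sign, the difference is +1.5 kcal/mol before and +1.8 kcal/mol after the change, 0.3 kcal/mol apart. Within the class (120 counted pairs from 97 reactions), a pair's difference changes by a median of 0.4 kcal/mol, against 0.8 kcal/mol for a reaction energy alone, both as sizes; in eight pairs out of ten the change is 0.7 kcal/mol or less; ranking is possible at B3LYP/def2-SVP for 81 pairs: at B3LYP-D3(BJ)/def2-SVP the ranking comes out the same in 79, opposite in none, too close to call in 2; this pair was itself counted for the class. If a pair is a new one of this class, carry the difference at B3LYP/def2-SVP over unchanged; eight times out of ten the difference at B3LYP-D3(BJ)/def2-SVP lies within 0.7 kcal/mol of that; of the 81 ranked pairs the ranking survives in 79; single reaction energies are shifted at least twice as much, 0.8 kcal/mol against 0.4 kcal/mol in the median; agreement between the two settings is counted; the accuracy of either level is a separate matter. In this pair the difference changes by 0.3 kcal/mol, within the rule's 0.7 kcal/mol; the ranking is the same both times: the tert-butoxy member lies lower at B3LYP/def2-SVP and at B3LYP-D3(BJ)/def2-SVP.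

How often such an estimate holds was counted on some computed cases of the class; for further cases it may hold less often.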